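`[CH:4]#[N+:8][O-:2].CC[C:7](C(C)(C)C)=[O:3]`

Which bonds have to be made and broken when C4-O3 and O2-C7 close in `[CH:4]#[N+:8][O-:2].CC[C:7](C(C)(C)C)=[O:3]>>CC[C@@:7]1(C(C)(C)C)[O:2][N:8]=[CH:4][O:3]1`?

The step drawn here, read from left to right, is a 1,3-dipolar cycloaddition of a nitrile oxide to a carbonyl group.

Let us take the left side molecule by molecule. The nitrile oxide `[CH:4]#[N+:8][O-:2]` is a chain of three heavy atoms: C4 carries one hydrogen and a triple bond to N8, N8 carries a formal positive charge, and O2, single-bonded to N8, carries a formal negative charge. The ketone `CC[C:7](C(C)(C)C)=[O:3]` has its carbonyl carbon at C7, double-bonded to O3, and C7 also bears an ethyl group and a tert-butyl group. The right side is one molecule, `CC[C@@:7]1(C(C)(C)C)[O:2][N:8]=[CH:4][O:3]1`, with a five-membered ring and no formal charges. Two bonds are new there: C4-O3 joins the hydrogen-bearing carbon to the former carbonyl oxygen, and O2-C7 joins the oxygen of the nitrile oxide to the former carbonyl carbon. No bond is cut apart entirely, yet two multiple bonds are gone as such: O3-C7 drops to a single bond, and C4-N8, a triple bond on the left, stands as a double bond on the right. C7 now bears four different groups, namely the ethyl group, the tert-butyl group, O2 and O3, and the product is drawn with one defined configuration at that centre.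

Each reaction energy is taken between the separate, relaxed molecules of the two sides; one set of geometries, optimised at B3LYP-D3(BJ)/def2-SVP, serves both levels; the comparison is of electronic energies in the gas phase. This step's reaction energy reads -26.2 kcal/mol at B3LYP/def2-SVP and -32.6 kcal/mol at B3LYP-D3(BJ)/def2-SVP; that is a shift of -6.4 kcal/mol. For this class (73 counted steps), shifts run from -5.7 kcal/mol to -4.2 kcal/mol in eight cases of ten, with a median of -5.1 kcal/mol; among those counted, this step lies under that span. Given a further step of the class, the class's rule gives that step's reaction energy at B3LYP-D3(BJ)/def2-SVP as the one at B3LYP/def2-SVP less 5.1 kcal/mol, usually to within 0.9 kcal/mol (how far that span reaches from its median); such a margin covers the move from one level to the other and says nothing of the error left at the second. Worked on this step, -26.2 kcal/mol less 5.1 kcal/mol makes -31.3 kcal/mol, against -32.6 kcal/mol at B3LYP-D3(BJ)/def2-SVP, 1.3 kcal/mol away, outside the margin.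

How often such an estimate holds was counted on some computed cases of the class; for further cases it may hold less often.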